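In `O=C(C(F)(F)F)[C:3]#[N+:4][S-:1].C/[CH:9]=[N:2]/C>>C[C@@H:9]1[C:3](C(=O)C(F)(F)F)=[N:4][S:1][N:2]1C`, a trifluoroacetyl group sits on C3 of one reactant, and a methyl group and one hydrogen sit on C9 of the other, whose N2 bears a methyl group of its own. As drawn, from left to right, this step is a 1,3-dipolar cycloaddition of a nitrile sulfide to an imine. This way round is one of two ways in which these two partners could add; calculation alone does not settle which way such partners take in an experiment. The nitrile sulfide is an open chain of C3, N4 and S1, with a triple bond between C3 and N4, a formal positive charge on N4 and a formal negative charge on S1. The imine has its double bond between C9 and N2. The product is a ring of five atoms, C3, N4, S1, N2 and C9, and it carries no formal charges. Two bonds form: C3-C9 joins the two carbons, and S1-N2 joins the sulfur to the imine nitrogen. No bond breaks as drawn. C3-N4 drops to a double bond, and C9-N2 drops to a single bond. In the product, S1 has single bonds to N4 and N2, and N2 has single bonds to S1, C9 and its methyl group. C9 carries four different substituents in the product, namely its methyl group, its hydrogen, C3 and N2, and the product is drawn with one defined configuration at this carbon. All energies are electronic energies in the gas phase; reaction energies are differences between the separate, relaxed molecules of the two sides; one set of geometries, optimised at B3LYP-D3(BJ)/def2-SVP, serves both levels. At B3LYP-D3(BJ)/def2-SVP this step's reaction energy is -34.3 kcal/mol; at ωB97M-V/def2-TZVP it is -45.9 kcal/mol; the shift is -11.6 kcal/mol. Among the 69 steps counted for this class, the shift has a median of -5.4 kcal/mol, eight of ten from -6.8 kcal/mol to -4.4 kcal/mol; not among those counted, this step lies under that span. With a further step of this class in hand, its reaction energy at B3LYP-D3(BJ)/def2-SVP less 5.4 kcal/mol stands for the one at ωB97M-V/def2-TZVP, with a margin of 1.4 kcal/mol, as far as that span reaches from the median; it is the shift's spread that the margin measures: how near either level comes to the true value is another matter. This step by the rule: -34.3 kcal/mol less 5.4 kcal/mol comes to -39.7 kcal/mol, against -45.9 kcal/mol at ωB97M-V/def2-TZVP, a gap of 6.2 kcal/mol, outside the margin.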